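`CC(C)(C)[C@@H:2]1[C:4](=O)[CH:3]=[C:7]1Cl>>CC(C)(C)/[CH:2]=[C:7](/Cl)[CH:3]=[C:4]=O`

`O=[C:4]1[CH:3]=[C:7](Cl)[C@@H:2]1F>>O=[C:4]=[CH:3]/[C:7](Cl)=[CH:2]\F`

One class holds both reactions shown: taken from left to right as drawn, either one is an electrocyclic ring opening of a cyclobutenone to a vinylketene.

One swap separates the two: the tert-butyl member carries a tert-butyl group on C2, and the fluoro member carries a fluorine atom on C2. Left-hand side of each: a four-membered carbon ring with a ketone and a ring double bond. Round the ring, C2 is bonded to C4, the carbonyl carbon, and to C7, which bears the chlorine; C7 is double-bonded to C3, and C3 is bonded to C4. Right-hand side of each: an open chain with no ring, running C2, C7, C3, C4, and ending in the ketene unit, where C4 has double bonds to both oxygen and C3. Bond changes, told once for both reactions: C4-C2 breaks, and with it the ring is gone. C4-C3 rises to a double bond. C7-C2 rises to a double bond. C3-C7 drops to a single bond. Where the swapped group stands, on each side: directly on C2, an atom whose bonds change. On the left, C2 is one end of the C4-C2 bond that breaks; on the right, C2 is the chain end of the new C7-C2 double bond.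

At neither level is a structure relaxed again: reactants and products stand as optimised at B3LYP-D3(BJ)/def2-SVP; lower means further towards the negative; at 1.0 kcal/mol or less apart, two reaction energies are too close to call; both reaction energies are defined alike: the difference between the reactant and the product, each at its lowest located minimum, with the left-hand side subtracted; the reaction energies compared are electronic ones, for the gas phase.

The reaction energies at B3LYP-D3(BJ)/def2-SVP are 1.5 kcal/mol (the tert-butyl member) and -5.4 kcal/mol (the fluoro member), so that the fluoro member lies 6.9 kcal/mol lower.

Taken at B3LYP-D3(BJ)/def2-TZVP, the reaction energy is -1.7 kcal/mol in the tert-butyl member's case and -5.6 kcal/mol in the fluoro member's; the fluoro member's reaction energy is the lower of the two, by 3.9 kcal/mol.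

The difference, the fluoro member's reaction energy less the tert-butyl member's, is itself a reaction energy: that of a formal exchange, the fluoro member's reaction run forwards and the tert-butyl member's run backwards.

The shifts from B3LYP-D3(BJ)/def2-SVP to B3LYP-D3(BJ)/def2-TZVP are -3.2 kcal/mol (the tert-butyl member) and -0.2 kcal/mol (the fluoro member); the difference was -6.9 kcal/mol and becomes -3.9 kcal/mol: a change of 3.0 kcal/mol.

The count for this class covers 350 pairs built from 307 reactions: the median sizes are 1.9 kcal/mol for the shift of a reaction energy and 0.7 kcal/mol for the change of a difference; in eight pairs out of ten the change stays at 1.4 kcal/mol or less; ranking is possible at B3LYP-D3(BJ)/def2-SVP for 259 pairs: at B3LYP-D3(BJ)/def2-TZVP the ranking comes out the same in 220, opposite in none, too close to call in 39; that count includes this pair.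

For one more pair from the class, carry the difference at B3LYP-D3(BJ)/def2-SVP over unchanged; eight times out of ten the difference at B3LYP-D3(BJ)/def2-TZVP lies within 1.4 kcal/mol of that; in 220 of the 259 ranked pairs the lower member stays the same; the 0.7 kcal/mol of a difference compares with 1.9 kcal/mol for a reaction energy on its own: at least double; the 1.4 kcal/mol reflects how the differences scatter, not how accurate either level is.

This pair's own difference changes by 3.0 kcal/mol between the two settings, outside the rule's 1.4 kcal/mol; at B3LYP-D3(BJ)/def2-SVP as at B3LYP-D3(BJ)/def2-TZVP, the lower reaction energy belongs to the fluoro member.

How often such an estimate holds was counted on some computed cases of the class; for further cases it may hold less often.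

With the geometries unchanged, a better level, ωB97M-V/def2-TZVP, gives reaction energies of +3.2 kcal/mol for the tert-butyl member and -1.6 kcal/mol for the fluoro member. In electronic energy the step for the tert-butyl member is therefore uphill, not downhill.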